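Which bonds have to be made and broken in `C[C:4]([CH3:1])=[C:6](C)[N-:8][N+:9]#[C:2]c1c(F)c(F)c(F)c(F)c1F>>C[C:4](=[CH2:1])/[C:6](C)=[N:8]\[N:9]=[CH:2]\c1c(F)c(F)c(F)c(F)c1F`? One bond forms, H1-C2, and one breaks, H1-C1.

As drawn, from left to right, this step is a [1,6] shift of hydrogen from a methyl group, cis to the dipole on the far carbon of the vinyl group, to the nitrile carbon of an N-vinyl nitrile imine, giving an azine.

This shift is one of two rival steps of this nitrile imine, and this calculation does not show it to beat the other, ring closure to a 4H-pyrazole.

What is the molecule on the left? It is an open chain of six atoms between the two ends of the shift: C1, C4, C6, N8, N9 and C2. Along this chain, C4-C6 is drawn as a double bond and N9-C2 as a triple bond. N8 bears a formal negative charge and N9 a formal positive one.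

What sits at the reacting atoms? At one end of the chain, C1 is the carbon of the methyl group that carries H1 and two other hydrogens. At the other end, C2 carries a pentafluorophenyl ring, a benzene ring with five fluorines. Between the two ends, C4 bears a second methyl group, and C6 bears a methyl group of its own.

What is the molecule on the right? It is the azine, drawn as a neutral molecule, with the formal charges gone from N8 and N9. C1-C4 rises to a double bond, which leaves C1 as a methylene end. C4-C6 drops to a single bond. C6-N8 rises to a double bond. N9-C2 drops to a double bond. C2 ends up bearing the former H1, next to N9 and the pentafluorophenyl ring.

A single level serves throughout, B3LYP-D3(BJ)/def2-SVP in the gas phase, for geometries and harmonic frequencies too; in this class one molecule becomes another; for both reaction energies the reactant side's energy is taken off the product side's: a difference between the reactant and the product, each at its lowest located minimum.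

In electronic energy the reaction energy is -19.5 kcal/mol, with zero-point energy -19.3 kcal/mol: this step's correction comes to +0.2 kcal/mol.

Every vibration keeps some energy even at absolute zero, its zero-point energy, and the correction is the change of that energy; as many molecules leave as entered, and what changes is how stiff the vibrations are.

Over all 17,607 computed steps in which one molecule becomes another, whatever their class, none larger than 26 non-hydrogen atoms, the median of the corrections is 0.0 kcal/mol and four in five fall between -0.9 kcal/mol and +1.9 kcal/mol; a step of an unknown class can go by the rule by the count of molecules: its electronic reaction energy alone, with a margin of 1.9 kcal/mol.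

Within the class, over 99 counted steps, the correction has its median at +0.7 kcal/mol; +0.3 kcal/mol to +1.0 kcal/mol holds four of five; this step lies under that range.

On a further step of the class the estimate of the reaction energy with zero-point energy is its electronic reaction energy plus 0.7 kcal/mol, with a margin of 0.4 kcal/mol, and at least four in five of the counted corrections lie that near the median; both margins are on the correction between the two kinds of energy, neither on the level's own error; a class whose margin is over half of its median (0.4 kcal/mol on 0.7 kcal/mol) settles the correction's sign in four cases of five and leaves its size between +0.3 kcal/mol and +1.0 kcal/mol: the sign carries over, the amount does not.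

Here the rule by the count of molecules leaves -19.5 kcal/mol as it stands, and the calculation gives -19.3 kcal/mol: a gap of 0.2 kcal/mol, inside that rule's margin of 1.9 kcal/mol.

With the class's median instead, -19.5 kcal/mol plus 0.7 kcal/mol makes -18.8 kcal/mol, 0.5 kcal/mol away from the computed -19.3 kcal/mol, outside the class's margin of 0.4 kcal/mol; the nearer estimate is the one by the count of molecules. This step's electronic reaction energy is better taken from ωB97M-V/def2-TZVP, which on the same geometries gives -27.2 kcal/mol.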